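Reaction as drawn: `C/[N+:6]([O-:5])=[CH:4]/C1CC1.FC(F)(F)[C:8]#[CH:3]>>C[N:6]1[O:5][CH:3]=[C:8](C(F)(F)F)[C@H:4]1C1CC1`. Groups to start with. C4 carries a cyclopropyl ring and one hydrogen, and N6 next to it carries a methyl group as well as O5. On the other partner, C8 carries a trifluoromethyl group and C3 a single hydrogen. The left molecule is a nitrone: C4 is double-bonded to N6, with a formal positive charge on N6 and a formal negative charge on O5. The right molecule is a terminal alkyne, with C8 and C3 joined by the triple bond. Two bonds form: C4-C8 closes between the carbon end of the nitrone and the substituted alkyne carbon, and O5-C3 closes between the nitrone oxygen and the terminal alkyne carbon. C4-N6 drops to a single bond, C8-C3 drops to a double bond, and the formal charges on N6 and O5 are gone. New in the product is a neutral ring of five atoms, in which C4 is now a stereocentre, drawn with one configuration.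

43 reactions that we have computed ourselves make up a card (a summary in numbers, counted over reactions of one class) of this reaction's class: each is, as drawn, a 1,3-dipolar cycloaddition of a nitrone to an alkyne; all of them pair a nitrone with a terminal alkyne; of each the card counts the path that bonds the substituted carbon of the alkyne to the carbon end of the dipole. Among the card's reactions the group on the nitrone's carbon and the group on the triple bond change; that is all in which they differ as drawn. At ωB97M-V/def2-TZVP//B3LYP-D3(BJ)/def2-SVP in the gas phase, all energies are electronic; a barrier counts from the separated molecules. Half of the card's barriers lie under 9.8 kcal/mol, half over it; the middle eight tenths reach from 7.8 kcal/mol to 16.5 kcal/mol. As an estimate for a member left out, the median of the others has a mean absolute error of 2.6 kcal/mol; for 53% of the members it lies within two kcal/mol. The other members' median gives this reaction 9.9 kcal/mol. For this reaction the calculation gives a barrier of 6.3 kcal/mol. Held against the range that eight in ten of the card's barriers fill, this barrier lies under its lower end. The estimate came out 3.6 kcal/mol too high, a miss larger than the card's mean error of 2.6 kcal/mol. At the saddle point, for C4-C8 the card's middle eight tenths run from 2.22 Å to 2.32 Å, the card's estimate is 2.25 Å, the calculated length 2.31 Å; for O5-C3 the card's middle eight tenths run from 1.95 Å to 2.09 Å, the card's estimate is 2.02 Å, the calculated length 2.01 Å.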